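`C1CC1[N+:1](=[CH2:6])[O-:4].N#CC[C:2]#[CH:8]`

Five atoms make up the ring in which the bonds change: C6, N1 and O4 of one partner, C2 and C8 of the other. The reaction as drawn is `C1CC1[N+:1](=[CH2:6])[O-:4].N#CC[C:2]#[CH:8]>>N#CC[C:2]1=[CH:8][CH2:6][N:1](C2CC2)[O:4]1`. The step drawn here, read from left to right, is a 1,3-dipolar cycloaddition of a nitrone to an alkyne.

Read the left side atom by atom. In `[CH2:6]=[N+:1]([O-:4])C1CC1`, N1 carries a positive charge, a double bond to the methylene carbon C6 and a single bond to the negatively charged O4, and the cyclopropyl group sits on N1 as well. In `[CH:8]#[C:2]CC#N`, C2 and C8 share a triple bond. C8 stands at the end of the chain and bears a hydrogen, while C2 bears a methylene group that carries the cyano group.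

Now the right side. C6 is bonded to C8 and O4 to C2, so a new ring closes through N1. Two bonds form: C6-C8 and O4-C2. C6-N1 drops to a single bond, and C8-C2 drops to a double bond. The drawing of the product shows no formal charge on N1 or O4. The cyclopropyl group stays on N1, the hydrogen stays on C8, and the methylene group with its cyano group stays on C2.

From here on, the level is B3LYP-D3(BJ)/def2-SVP in the gas phase, the energies are given in electronic energy and a barrier is counted from the complex of the two partners, unless something else is named. For the bonds, bond orders are Wiberg bond orders in the IAO basis and charges are IAO charges.

The pairs to watch are C6 with C8 and O4 with C2: 1% into the stretch of the path in which the bonds change, the electronic energy at B3LYP-D3(BJ)/def2-SVP in the gas phase stands at 6.5 kcal/mol above the complex of the two partners; C6-C8 is 2.68 Å long (bond order 0.06), O4-C2 is 2.51 Å long (0.05).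

Where along this stretch does the transition state lie? 41% of the stretch of the path in which the bonds change lies before the transition state.

How far have the two forming bonds changed at that point? The two forming bonds have made 32% of their change in bond order at the transition state, on average: by that measure (under 40% early, over 60% late) it is early; where it lies on the way, in per cent of the stretch, is another measure.

The path runs in one stage.

How high does the transition state stand? The climb comes out as a 16.1 kcal/mol barrier in electronic energy above the complex of the two partners at B3LYP-D3(BJ)/def2-SVP in the gas phase. Beside it stands an 18.7 kcal/mol barrier in electronic energy above the complex of the two partners at ωB97M-V/def2-TZVP//B3LYP-D3(BJ)/def2-SVP in the gas phase.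

Then look again at C6-C8 and O4-C2: 49% into the stretch of the path in which the bonds change, the electronic energy at B3LYP-D3(BJ)/def2-SVP in the gas phase stands at 15.2 kcal/mol above the complex of the two partners; C6-C8 is 2.05 Å long (bond order 0.49), O4-C2 is 2.05 Å long (0.39).

The path goes on beyond the point at 49% of that stretch: the energy there is still 55.2 kcal/mol above the minimum at the product end of the path. The step has a reaction energy of -40.0 kcal/mol in electronic energy between the minima at the two ends of the path at B3LYP-D3(BJ)/def2-SVP in the gas phase.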